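Start with the bonds to make and break, which you read off the labels in this reaction: `C[S@+](=N)([O-])CC[C@H](NC(=O)c1ccc(-[c:4]2[n:11][n:9][c:1](C)[n:8][n:5]2)cc1)C(=O)O.C1C[C@@H]2C[C@H]1[CH:2]=[CH:10]2>>C[S@+](=N)([O-])CC[C@H](NC(=O)c1ccc([C@:4]23[N:11]=[N:9][C@:1](C)([N:8]=[N:5]2)[C@H:10]2[C@@H]4CC[C@@H](C4)[C@@H:2]32)cc1)C(=O)O`. New bonds form at C4-C2 and C1-C10. Does a bond break outright? As drawn, no: the ring atoms C4, N11, N9, C1, N8 and N5 keep their neighbours, and C2 keeps C10. What changes is the bonding inside those units. C2-C10 falls to a single bond, N9-N11 and N5-N8 each rise to a double bond, and N11-C4, C4-N5, C1-N9 and C1-N8 drop to single bonds. The reaction is a cycloaddition of an alkene to a tetrazine, as far as the bicycle that still holds nitrogen.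

Now, what sits on the reacting atoms? C1 carries a methyl group. C4 carries a benzene ring, and that ring bears an amide group. C2 and C10 each carry one hydrogen and belong to the bridged ring system of the norbornene. The two carbons of the nitrogen ring carry different groups, which leaves you some questions. Do C4-C2 and C1-C10 look alike at the saddle point? Which partner gives up electrons? How large is the barrier? Both geometries and energies were computed with the neural network potential OrbMol v2. The potential was built to copy ωB97M-V/def2-TZVPD. A small network taught on similar steps at the potential's target DFT level corrected both geometries and energies.

Take the geometry. C4-C2 at the transition state, 2.20 Å, is longer than C1-C10, 2.14 Å. Set beside those, the calculation shows C4-C2 measuring 1.56 Å in the path's last minimum and C1-C10 measuring 1.55 Å at the path's end.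

What about bonding at the transition state? A note on terms: bond orders (Wiberg) and charges were taken from GFN2-xTB. The new bonds show C4-C2 with a bond order of 0.26 in the transition structure and C1-C10 with a bond order of 0.30. The alkene carbons have C2-C10 with a bond order of 1.51. Around C4 you find N11-C4 with a bond order of 1.26 and C4-N5 with a bond order of 1.21. Around C1 you find C1-N9 with a bond order of 1.25 and C1-N8 with a bond order of 1.21. Between the nitrogens you see N9-N11 with a bond order of 1.51 and N5-N8 with a bond order of 1.56.

And who gives? The norbornene has given up electron density at the transition state, and the substrate has taken up electron density at the saddle point.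

Now for the energies. Here is the convention: barriers count from the isolated molecules, as gas-phase electronic energy.

How high is the climb? The computation returns a barrier of 8.5 kcal/mol. And how do the two sides of the step compare? For those you have a -29.0 kcal/mol reaction energy, between the separate, relaxed molecules of both sides. The path was traced from one initial conformer.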